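Which ring of atoms carries the bond changes in this step, `CC[CH2:5][NH:4][CH2:7]C>>CC[CH-:5]/[NH+:4]=[CH:7]\C.[H][H]`?

The steps of one class all share one pattern of changing bonds between the same elements; in this step a hydrogen-hydrogen bond forms, two carbon-hydrogen bonds break and a carbon-nitrogen single bond becomes a double bond; the members are steps that start from one molecule, taken from two public data sets and computed anew. Membership goes by the changing bonds and by which of them share an atom, not by what else the molecule bears; the largest member has 7 non-hydrogen atoms.

What is the starting molecule? The reactant `CC[CH2:5][NH:4][CH2:7]C` is a secondary amine, ethyl propyl amine. N4 bears one hydrogen and is bonded to C5 and C7. C5 is the methylene carbon of the propyl chain: it bears H5, a further hydrogen and an ethyl group. C7 is the methylene carbon of the ethyl chain: it bears H7, a further hydrogen and a methyl group.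

Which atoms make up the ring? At the saddle point the reacting atoms form a ring of five atoms: N4, C5, H5, H7 and C7.

Which bonds change in it? C5-H5 breaks, one hydrogen taken from C5. C7-H7 breaks, one hydrogen taken from C7. H5-H7 forms, and these two hydrogens make up the second product, dihydrogen, `[H][H]`.

What is new in the other product, `C/[CH:7]=[NH+:4]\[CH-:5]CC`? C7-N4 rises to a double bond. As drawn, N4 bears a formal positive charge and one hydrogen, C5 bears a formal negative charge, one hydrogen and the ethyl group, and C7 bears one hydrogen and the methyl group.

Both barriers count from the minimum at the reactant end of the path, at B3LYP-D3(BJ)/def2-SVP, with geometries and harmonic frequencies of that level, as an ideal gas at 298.15 K and 1 atm; in this class one molecule passes through the saddle point. A Gibbs free energy of activation adds to the electronic barrier the changes in zero-point energy, thermal enthalpy and, times minus the temperature, entropy. This step has an electronic barrier of 68.1 kcal/mol; in free energy it stands at 64.0 kcal/mol: a correction of -4.1 kcal/mol. Among 40 steps of this class the correction runs from -6.7 kcal/mol to -4.6 kcal/mol in four cases of five, with -5.8 kcal/mol as its median; the step told here lies over that range. With 5.8 kcal/mol taken off, the electronic barrier met the barrier in free energy within 1.2 kcal/mol in at least four of five counted steps; the same serves for a further step of the class. Here: 68.1 kcal/mol less 5.8 kcal/mol leaves 62.3 kcal/mol, against 64.0 kcal/mol computed: 1.7 kcal/mol apart, outside the margin.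

How often such an estimate holds was counted on some computed cases of the class; for further cases it may hold less often.

With the geometries unchanged, a better level, ωB97M-V/def2-TZVP, gives this step an electronic barrier of 76.1 kcal/mol.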